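Let us start with what you can read straight off the drawing, the groups on and next to the atoms that react: `C[N:6]([C:7](OCC#N)=[O:4])[Si:1](C)(C)C>>C/[N:6]=[C:7](\OCC#N)[O:4][Si:1](C)(C)C`. As drawn, from left to right, this step is a 1,3-shift of a silyl group from nitrogen to oxygen.

What is the molecule on the left? It is a carbamate, and it is neutral, with no formal charge drawn on any atom. N6 bears three groups: a methyl group, a trimethylsilyl group attached through Si1, and the carbonyl carbon C7. What does C7 bear? It has N6, the carbonyl oxygen O4 and a second oxygen, and that second oxygen carries a cyanomethyl group. The atoms N6, C7 and O4 make a chain, and silicon stands on the nitrogen end of it.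

Which bonds change? Four bonds, all among Si1, N6, C7 and O4. Si1-N6 breaks and Si1-O4 forms. N6-C7, a single bond on the left, rises to a double bond. C7-O4, a double bond on the left, drops to a single bond. What stays as drawn? The methyl group on N6, the three methyl groups on Si1, and the whole cyanomethyl group are the same on both sides of the arrow.

And what is new on the right? Si1 now hangs on O4. N6 keeps its methyl group and is doubly bonded to C7. C7 now bears two oxygens through single bonds, the silylated O4 and the oxygen of the cyanomethyl group. This product is neutral as well.

Gas phase, electronic energies, barriers from the reactant at its lowest located minimum; the geometries come from B3LYP-D3(BJ)/def2-SVP. The barrier of this step: 24.6 kcal/mol at M06-2X/def2-TZVP; 23.4 kcal/mol at ωB97M-V/def2-TZVP; the move, -1.2 kcal/mol. Of its class 77 steps are computed alike: for them that move has a median of -1.3 kcal/mol, and eight of ten lie between -1.7 kcal/mol and -0.8 kcal/mol: this step lies inside that span. For a next step of this class computed alike: add the class's median to the barrier at M06-2X/def2-TZVP and allow for 0.5 kcal/mol: so near the sum came to the barrier at ωB97M-V/def2-TZVP in eight of ten or more of these steps. This step's own sum, 23.3 kcal/mol, misses its barrier at ωB97M-V/def2-TZVP by 0.1 kcal/mol: within the allowance.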